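The forecaster had the drawn structures and the list of bonds that change, and it had no number from the calculation: no energy, no distance, no bond order. The step before it is `C1[CH2:5][C@@H:1]2[C@H:9]([OH:2])[C@H:7]12>>C([CH3:5])/[CH:7]=[CH:1]\[CH:9]=[O:2]`. In the reactant, C1, C7 and C9 make up a three-membered ring, and C9 carries the hydroxyl group of O2 and H2. C1 and C7 also belong to a four-membered ring, which holds C5 and one further methylene carbon. On the product side the chain is open. C5 is now a methyl carbon, C9 is an aldehyde carbon and C1 and C7 are joined by a double bond. The drawings therefore require three bonds to break, namely O2-H2, C9-C7 and C1-C5, while C5-H2 forms. O2-C9 and C1-C7 each rise to a double bond.

The forecaster reasoned that both breaking ring bonds were weak and that the open product would lie strongly downhill. These two features were expected to pull the barrier beneath that of a comparable fragmentation. The forecaster also reasoned that H2 must cross a constrained framework to reach C5, so the barrier would stay clear of zero. Its figure for the barrier was expected to fall between those two influences. For the geometry, the forecaster expected C1-C5 to be stretched yet still present. The new C5-H2 contact should have H2 roughly midway between O2 and C5. The forecaster concluded that this transfer would give the transition state a synchronous look, and it judged the transition state central.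

For the energies of the step, unless something else is named, an energy here is an electronic energy at ωB97M-V/def2-TZVP on geometries from B3LYP-D3(BJ)/def2-SVP in the gas phase, and a barrier is counted from the minimum at the reactant end of the path. The calculation arrives at a reaction energy in electronic energy between the minima at the two ends of the path at ωB97M-V/def2-TZVP//B3LYP-D3(BJ)/def2-SVP in the gas phase that comes to -22.2 kcal/mol. The climb comes out as a 92.6 kcal/mol barrier in electronic energy above the minimum at the reactant end of the path at ωB97M-V/def2-TZVP//B3LYP-D3(BJ)/def2-SVP in the gas phase. The blind forecast of 32.0 kcal/mol for the barrier in electronic energy above the minimum at the reactant end of the path at ωB97M-V/def2-TZVP//B3LYP-D3(BJ)/def2-SVP in the gas phase came out 60.6 kcal/mol too low.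

The geometry comes next. Three of the changing bonds start from a C1-C5 distance of 1.53 Å at the reactant end of the path, a C9-C7 distance of 1.49 Å and an O2-H2 distance of 0.97 Å. For the cleaving bond of the four-membered ring, the optimised structure has a C1-C5 distance of 2.19 Å at the transition state. The forecast of 2.10 Å for C1-C5 came out 0.09 Å too short, which counts as a hit. H2 ends on C5 with a C5-H2 distance of 1.10 Å at the product end of the path. The calculation has a C5-H2 distance of 1.75 Å at the transition state. The forecast of 1.50 Å for C5-H2 came out 0.25 Å too short. On the oxygen side stands an O2-H2 distance of 1.03 Å, and C9-C7 at the transition state, 2.20 Å, and C1-C5, 2.19 Å, are about the same. H2 lies closer to O2 than the roughly midway position that the forecaster expected.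

How far has each bond come? By bond order is meant the Wiberg bond order in the IAO basis, by charge the IAO charge, at B3LYP-D3(BJ)/def2-SVP. The charges place C5 with a charge of -0.24 e at the reactant end of the path beside C5 with a charge of -0.44 e at the transition state. The same comparison on the oxygen gives O2 with a charge of -0.52 e at the reactant end of the path and O2 with a charge of -0.39 e at the transition state. The hydrogen in transit sits between O2-H2 with a bond order of 0.68 and C5-H2 with a bond order of 0.16. The two ring bonds under cleavage show C1-C5 with a bond order of 0.53 and C9-C7 with a bond order of 0.41. The two bonds on their way to double bonds show C1-C7 with a bond order of 1.24 and O2-C9 with a bond order of 1.28. Measured against the whole change each must make, C5-H2 has made 17% of its change in bond order, and O2-H2 has made 22% of its change in bond order. For the ring bonds, C9-C7 has made 60% of its change in bond order, and C1-C5 has made 48% of its change in bond order. At the transition state, C5-H2 is less advanced than C9-C7, and C1-C5 is further along than O2-H2 at the transition state. The calculation assigns a synchronicity of 0.68 at the transition state, and the four forming and breaking bonds have made 37% of their change in bond order on average at the transition state. With the hydrogen transfer lagging behind the ring cleavage, the transition state is less synchronous than the forecaster expected. The blind forecast that the transition state would be central does not hold: the transition state is early.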